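The ring of five reacting atoms at the saddle point of `CC[CH:5]=[N+:4]=[N-:8].CN(C)[C:1]#[N:7]>>CC[C@@H:5]1[N:4]=[N:8][N:7]=[C:1]1N(C)C` holds C5, N4 and N8 from one molecule and C1 and N7 from the other. As drawn, from left to right, this step is a 1,3-dipolar cycloaddition of a diazo compound to a cyano group.

The structures show what has to happen. In `CC[CH:5]=[N+:4]=[N-:8]` the chain C5, N4, N8 ends in the carbon that bears the ethyl group and one hydrogen, with the formal positive charge on N4 and the formal negative charge on N8. In `CN(C)[C:1]#[N:7]` the carbon C1 bears the dimethylamino group and is triply bonded to N7. Two bonds form: C5-C1 joins carbon to carbon, and N8-N7 joins nitrogen to nitrogen. C5-N4 drops to a single bond, and C1-N7 is drawn as a double bond in the product. The product `CC[C@@H:5]1[N:4]=[N:8][N:7]=[C:1]1N(C)C` is a five-membered ring, and its C5 carries the ethyl group and the hydrogen.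

The saddle point and the minima on both sides were optimised at B3LYP-D3(BJ)/def2-SVP, and B3LYP/6-31G(d) and ωB97M-V/def2-TZVP enter as single points on those geometries. How high is the barrier at each of the three levels? What reaction energy belongs to each? And how far does each single-point barrier stand from the barrier at the geometry's own level?

Unless something else is named, an energy here is an electronic energy at B3LYP-D3(BJ)/def2-SVP in the gas phase and a barrier is counted from the separated molecules. The calculation starts from a 16.0 kcal/mol barrier at B3LYP-D3(BJ)/def2-SVP in the gas phase, in electronic energy, above the separated molecules. The first of the single points yields a 21.1 kcal/mol barrier at B3LYP/6-31G(d)//B3LYP-D3(BJ)/def2-SVP in the gas phase, in electronic energy, above the separated molecules. The second brings an 18.5 kcal/mol barrier at ωB97M-V/def2-TZVP//B3LYP-D3(BJ)/def2-SVP in the gas phase, in electronic energy, above the separated molecules.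

Now the far end of the path, where the ring of the product stands against the two starting molecules. The geometry's own level assigns this step a -26.6 kcal/mol reaction energy at B3LYP-D3(BJ)/def2-SVP in the gas phase, in electronic energy, between the separate, relaxed molecules of the two sides. Next comes a -21.3 kcal/mol reaction energy at B3LYP/6-31G(d)//B3LYP-D3(BJ)/def2-SVP in the gas phase, in electronic energy, between the separate, relaxed molecules of the two sides. The list closes with a -29.2 kcal/mol reaction energy at ωB97M-V/def2-TZVP//B3LYP-D3(BJ)/def2-SVP in the gas phase, in electronic energy, between the separate, relaxed molecules of the two sides.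

Back at the saddle point, the remaining matter is the gap between levels, taken one level at a time. With B3LYP-D3(BJ)/def2-SVP as the reference, B3LYP/6-31G(d)//B3LYP-D3(BJ)/def2-SVP gives a barrier, counted from the separated molecules, that is 5.1 kcal/mol higher, in electronic energy in the gas phase. In the same order of levels, with B3LYP-D3(BJ)/def2-SVP as the reference, ωB97M-V/def2-TZVP//B3LYP-D3(BJ)/def2-SVP gives a barrier, counted from the separated molecules, that is 2.5 kcal/mol higher, in electronic energy in the gas phase.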